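The step as drawn is `C[C:4](O)=[O:8].C/[CH:9]=[CH:3]/N>>C[C:4]1(O)[O:8][CH:3](N)[CH:9]1C`. In this step, as in every member of its class, a carbon-carbon bond forms, a carbon-oxygen bond forms, a carbon-carbon double bond becomes a single bond and a carbon-oxygen double bond becomes a single bond; the members are steps that start from two molecules, all from a public data set and recomputed here. Of a structure only the changing bonds, and which of them have an atom in common, decide on membership; 10 non-hydrogen atoms is the largest member's size.

Start with what sits on the reacting atoms. In acetic acid, C4 is the carboxyl carbon: it carries a methyl group and a hydroxyl group, and O8 is its carbonyl oxygen. The other molecule is a small open-chain enamine with C3 and C9 as its alkene carbons. C9 carries a methyl group and one hydrogen, while C3 carries an amino group and one hydrogen, and the methyl and amino groups are drawn trans across that double bond. C4-C9 forms between the carboxyl carbon and the methyl-bearing alkene carbon. O8-C3 forms between the carbonyl oxygen and the amino-bearing alkene carbon. C3-C9 drops to a single bond, and C4-O8 drops to a single bond. The product is an oxetane, a four-membered ring of three carbons and one oxygen. In that ring, C4 holds the methyl and hydroxyl groups on one carbon, C3 holds the amino group beside the ring oxygen O8, and C9 holds its methyl group beside C4.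

On geometries from B3LYP-D3(BJ)/def2-SVP throughout: electronic energies in the gas phase, with barriers from the separated molecules. This step's barrier reads 46.9 kcal/mol at B3LYP/def2-SVP and 40.6 kcal/mol at B3LYP-D3(BJ)/def2-SVP, a move by -6.3 kcal/mol. Of its class 193 steps are computed alike: for them that move has a median of -5.7 kcal/mol, and eight of ten lie between -7.1 kcal/mol and -4.8 kcal/mol: this step lies inside that span. The barrier at B3LYP-D3(BJ)/def2-SVP of a next step computed alike is estimated by its barrier at B3LYP/def2-SVP with the class's median added, give or take 1.4 kcal/mol: eight of ten or more of the counted steps lay inside. Taken as it is, this step's barrier at B3LYP/def2-SVP misses the one at B3LYP-D3(BJ)/def2-SVP by 6.3 kcal/mol; the class's median added gives a sum of 41.2 kcal/mol, 0.6 kcal/mol away: within the allowance. The 193 steps counted include this step.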